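Question: in the rearrangement `C=[C:8]([C:9](C)=O)[CH:4]=[C:1](N)N>>C=[C:8]=[CH:4][C:1](N)(N)[C:9](C)=O`, which bonds change, what does the saddle point look like, and how high is the barrier?

Read the structures as drawn. In the reactant `C=[C:8]([CH:4]=[C:1](N)N)[C:9](C)=O`, C8 carries a terminal methylene group through a double bond, the acetyl group through its carbonyl carbon C9, and the carbon C4. C4 bears one hydrogen and is doubly bonded to C1, and C1 carries two amino groups. In the product `C=[C:8]=[CH:4][C:1](N)(N)[C:9](C)=O`, the acetyl carbon C9 sits on C1, which now has four single bonds: to C9, to C4 and to the two nitrogens. C8 has become the middle carbon of an allene, doubly bonded both to the methylene group and to C4.

The bookkeeping is short. C9-C1 forms. C9-C8 breaks. C8-C4 rises to a double bond, and C1-C4 drops to a single bond. The acetyl group is thus handed from one end of the three-carbon unit C8, C4, C1 to the other, and the reacting atoms C9, C8, C4 and C1 make up a ring of four atoms at the transition state.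

What would one guess from the structures alone? The forecaster pictured C9 bridging C8 and C1, and it reasoned that both partial bonds should be long. The forecaster thought that the amino groups and the acetyl group stabilise the reactant, so that conjugation would have to be paid for in the climb. It reasoned that the same amino groups could support positive character near C1 and so give the transition state some relief. The forecaster judged C8 to be the electron-rich end and C1 the electrophilic one, so it expected the old bond to be loosened further than the new one is made. The forming bond should therefore be the longer of the two, in the forecaster's view.

Now the geometry of the saddle point. The calculation gives lengths of 2.00 Å for C9-C1 and 2.01 Å for C9-C8 at the transition state. On the forming bond: the forecast of 2.15 Å for C9-C1 came out 0.15 Å too long, which counts as a hit. On the breaking bond: the forecast of 2.05 Å for C9-C8 came out 0.04 Å too long, which counts as a hit.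

How far has each bond come? A word on terms: by bond order is meant the Wiberg bond order in the IAO basis, by charge the IAO charge, at B3LYP-D3(BJ)/def2-SVP on the data set's geometries. The calculation gives a bond order of 0.42 for C9-C1 at the transition state and a bond order of 0.41 for C9-C8. In shares of the change, C9-C1 has made 46% of its change in bond order, and C9-C8 has made 58% of its change in bond order. On the two compared: the blind forecast that C9-C8 would be further along than C9-C1 at the transition state has the numbers leaning for it: they put C9-C8 ahead, though not by enough on every measure for a firm call. The carbon frame shows a bond order of 1.33 for C8-C4 at the transition state and a bond order of 1.17 for C1-C4. As to where the saddle point stands between the two sides, the transition state is central.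

Only now the energies, with their convention: what follows is electronic energy at B3LYP-D3/TZVP in the gas phase wherever nothing else is named, with each barrier counted from the reactant as the data set optimised it on its own. The RGD1 data set reports no path followed from this saddle point at a DFT level; it assigned the saddle point to this reaction with a trained classifier; the energies, at B3LYP-D3/TZVP, are the set's own, and the bond orders and charges are ours, at B3LYP-D3(BJ)/def2-SVP on the set's geometries. The calculation gives an 84.7 kcal/mol barrier in electronic energy at B3LYP-D3/TZVP in the gas phase (above the reactant as the data set optimised it on its own). On this height: the blind forecast of 38.0 kcal/mol for the barrier in electronic energy at B3LYP-D3/TZVP in the gas phase (above the reactant as the data set optimised it on its own) came out 46.7 kcal/mol too low. The comparison of the two sides comes out as a 24.4 kcal/mol reaction energy in electronic energy at B3LYP-D3/TZVP in the gas phase (between the molecules of the two sides, each as the data set optimised it on its own). For the way back, the calculation gives a reverse barrier of 60.3 kcal/mol in electronic energy at B3LYP-D3/TZVP in the gas phase (above the product as the data set optimised it on its own).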